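`O=[C:8]([N:5]=[N+:6]=[N-:2])[c:3]1ccc(OC(F)(F)F)cc1`

Around C8 in `O=[C:8]([N:5]=[N+:6]=[N-:2])[c:3]1ccc(OC(F)(F)F)cc1>>[N:2]#[N:6].O=[C:8]=[N:5][c:3]1ccc(OC(F)(F)F)cc1` stand three groups: the carbonyl oxygen, the azide chain, bound through N5, and the benzene ring, bound through C3. The step drawn here, read from left to right, is a Curtius rearrangement.

The reactant is an acyl azide, a single molecule in which C8 carries all three of those groups. Along the azide chain the atoms run N5, N6, N2; as drawn, N6 bears a formal positive charge, N2 a formal negative one, and N5 none. C3 is a ring carbon with no hydrogen of its own. The two ring carbons next to it each carry a hydrogen, and the ring carbon para to C3 carries a trifluoromethoxy group, attached through its oxygen. The six-membered benzene ring thus has two substituents, the trifluoromethoxy group and the carbonyl carbon, and they stand para to each other.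

Two molecules stand on the right of the arrow: dinitrogen, made of N2 and N6, and an aryl isocyanate, in which N5 lies between C8 and C3. C3-N5 forms. C3-C8 breaks, and the ring parts from the carbonyl carbon. N5-N6 breaks, and dinitrogen departs. C8-N5 rises to a double bond, and N6-N2 rises to a triple bond. The ring therefore ends on N5, and the oxygen stays on C8, which in the isocyanate is bound to two atoms, the oxygen and N5. The formal charges of the azide chain are gone from both products. The benzene ring and the trifluoromethoxy group appear unchanged on the right, apart from the new partner at C3: N5 where C8 stood.

The path from the saddle point was followed down to both ends, the acyl azide on one side and the two products on the other. How far have C3-N5, C3-C8 and N5-N6 come at the saddle point of this step, and where does it stand among steps of its class?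

Energies are electronic, at B3LYP-D3(BJ)/def2-SVP in the gas phase, counted from the minimum at the reactant end of the path; how far a bond has come means the share made of its change in Wiberg bond order between the path's two ends. The barrier comes to 41.2 kcal/mol, the reaction energy to -44.8 kcal/mol. At the saddle point C3-N5 measures 2.11 Å (bond order 0.18), C3-C8 measures 1.55 Å (bond order 0.81) and N5-N6 measures 1.77 Å (bond order 0.51). 34%: so far, on the mean, the three forming and breaking bonds have come at the saddle point; over 165 steps of the class, computed alike, the median is 35%, and the middle eight tenths run from 33% to 36%: this step lies at the lower edge of that span, within a point of its end. Cut in two at their median reaction energy, -47.7 kcal/mol, these steps stand so: the more downhill half has its saddle points at a median of 35%, the other half at 35%: within a point of each other: in this class the two halves do not part; this step is of the less downhill half. Beside two other classes computed alike, from the most downhill on, each with its median reaction energy and the median of how far the bonds have come at its saddle points: this step's own class, 165 steps: -47.7 kcal/mol, 35%; 2,117 steps of the kind a Claisen-type [3,3]-sigmatropic rearrangement of an allyl vinyl or allyl aryl ether, sulfide or amine: -16.3 kcal/mol, 44%; 210 steps of the kind an electrocyclic ring opening of a cyclobutene: -9.5 kcal/mol, 45%. A next step of this step's class has 2 points to allow for around the class's median: eight of ten or more of its steps keep within that. On the same geometries the more reliable ωB97M-V/def2-TZVP gives this step a barrier of 32.1 kcal/mol and a reaction energy of -53.4 kcal/mol. At ωB97M-V/def2-TZVP the median reaction energy for this step's class would be about -56 kcal/mol in place of -47.7 kcal/mol.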